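Two bonds break and one forms in `CC(C)[S@:7](=[O:9])[S:2][CH2:4]c1cccc(C#N)c1>>CC(C)[S:7][OH:9].N#Cc1cccc([CH:4]=[S:2])c1`: H4-C4 and S2-S7 break, and H4-O9 forms. The reactant `CC(C)[S@:7](=[O:9])[S:2][CH2:4]c1cccc(C#N)c1` carries an isopropyl group on S7, and S7 also bears O9 and is joined to S2. S2 is bonded to C4, a methylene carbon on a benzene ring with a cyano group in the meta position. H4 is one of the two hydrogens on C4. In the reactant, H4 and O9 are separated by C4, S2 and S7, so H4 has to reach O9 across that chain of atoms. The drawn products are `CC(C)[S:7][OH:9]`, in which O9 holds the former H4 and stays on S7 as S7-O9 drops to a single bond, and `N#Cc1cccc([CH:4]=[S:2])c1`, in which C4-S2 rises to a double bond. The cyano group and the isopropyl group appear unchanged on the two sides of the drawing.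

The step drawn here, read from left to right, is a syn elimination of a thiosulfinate over five centres, giving a thiocarbonyl compound and a sulfenic acid.

Three matters are open: where the transition state lies on the path, how high the barrier is, and how H4-C4 and H4-O9 are timed against each other. Here the level is B3LYP-D3(BJ)/def2-SVP in the gas phase, energies are told in electronic energy and a barrier is measured from the minimum at the reactant end of the path, save where something else is named. By bond order is meant the Wiberg bond order in the IAO basis.

The atoms to look at are H4, O9, C4, S2 and S7: in the calculation, the point at 23% of the stretch of the path in which the bonds change has an electronic energy at B3LYP-D3(BJ)/def2-SVP in the gas phase of 6.2 kcal/mol above the minimum at the reactant end of the path, with 1.72 Å for H4-O9 (bond order 0.11), 1.12 Å for H4-C4 (0.81), 2.43 Å for S2-S7 (0.65).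

Where on the path does the transition state lie? The transition state is reached at 51% of the stretch of the path in which the bonds change. How high is it? The climb to it comes out as a 14.4 kcal/mol barrier at B3LYP-D3(BJ)/def2-SVP in the gas phase, in electronic energy, above the minimum at the reactant end of the path. Beside that value stands a 24.0 kcal/mol barrier at ωB97M-V/def2-TZVP//B3LYP-D3(BJ)/def2-SVP in the gas phase, in electronic energy, above the minimum at the reactant end of the path.

And do H4-C4 and H4-O9 change together or one after the other? Along the path H4-C4 and H4-O9 change together. At the transition state itself, H4-C4 and H4-O9 are about equally far along at the transition state. How far along the stretch does S2-S7 go to make its change? S2-S7 has made half of its change by 52% of the stretch of the path in which the bonds change.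

Then the same atoms, H4, O9, C4, S2 and S7, are looked at once more: in the calculation, the point at 97% of the stretch of the path in which the bonds change has an electronic energy at B3LYP-D3(BJ)/def2-SVP in the gas phase of 6.7 kcal/mol above the minimum at the reactant end of the path, with 0.99 Å for H4-O9 (bond order 0.78), 1.94 Å for H4-C4 (0.08), 2.77 Å for S2-S7 (0.20). The step as a whole carries a 5.4 kcal/mol reaction energy at B3LYP-D3(BJ)/def2-SVP in the gas phase, in electronic energy, between the minima at the two ends of the path. The def2-SVP basis is too small for the bonds of oxidised sulfur. This step's reaction energy is better taken from ωB97M-V/def2-TZVP, which on the same geometries gives +15.8 kcal/mol.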